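`C[C:8]1=[CH:4][C@H:9](Cl)[O:2]1`

Start with four bonds, O2-C9, O2-C8, C4-C9 and C8-C4: they are what you have to watch in `C[C:8]1=[CH:4][C@H:9](Cl)[O:2]1>>C[C:8](/[CH:4]=[CH:9]/Cl)=[O:2]`. As drawn, from left to right, this step is a four-electron ring opening of a 2H-oxete.

What do you have on the left? The reactant `C[C:8]1=[CH:4][C@H:9](Cl)[O:2]1` is a four-membered ring of one oxygen and three carbons. Walk round it and you meet O2, C8, C4 and C9, and then you are back at O2. So the oxygen O2 is bonded to two carbons, C8 and C9, and the drawn double bond of the ring joins C8 to C4. C9 is the saturated carbon of the ring.

What sits on these atoms? C8 bears a methyl group. C4 bears one hydrogen. C9 bears a chlorine and a hydrogen, and as drawn it is a stereocentre. You therefore find the methyl group and the chlorine on the two carbons that flank O2.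

And on the right? The product `C[C:8](=[O:2])/[CH:4]=[CH:9]/Cl` is an open chain, a ketone. Its carbonyl carbon C8 still carries the methyl group, C4 comes next with its hydrogen, and C9 stands at the end of the chain with its chlorine and hydrogen. The carbon-carbon double bond of this chain is drawn trans, and C9 is a stereocentre no longer.

Now go through the changes one bond at a time. O2-C9 breaks, and that opens the ring. Does anything form between atoms that were apart? No: the step makes no new connection, and O2, C8, C4 and C9 stay linked as a chain. O2-C8 rises to a double bond, which gives the carbonyl group. C4-C9 rises to a double bond. C8-C4 drops to a single bond.

Does any group move? No: the methyl group stays on C8, the chlorine stays on C9, and each hydrogen stays on its carbon. Both structures hold the same atoms, so reactant and product are isomers, and the four bonds you started with are all that changes between them.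

At B3LYP-D3(BJ)/def2-SVP in the gas phase: electronic energies, counted from the minimum at the reactant end of the path; a bond's progress is the share made of its change in Wiberg bond order between the path's two ends. This step's barrier is 19.6 kcal/mol and its reaction energy -27.9 kcal/mol. At the saddle point O2-C9 measures 1.94 Å (bond order 0.51). At the saddle point the breaking bond has come 47% of its way; its class, 209 steps computed alike, has a median of 48%, with eight of ten from 45% to 57%: this step lies inside that span. These steps split at their median reaction energy, -27.6 kcal/mol: the more downhill half has its saddle points at a median of 48%, the other half at 50%: 2 points apart, the more downhill half the less far along, but step by step the tie is weak (a correlation of +0.23 between reaction energy and progress; under +0.50): in this class the two halves do not part clearly; this step is of the more downhill half. Three classes computed alike, in the order of their median reaction energies, each with that median and with the median of how far the bonds have come at its saddle points: a 1,3-dipolar cycloaddition of a nitrile ylide to an alkyne, 46 steps: -91.5 kcal/mol, 16%; this step's class, 209 steps: -27.6 kcal/mol, 48%; a loss of dinitrogen from a 2,5-disubstituted tetrazole to a nitrile imine, 74 steps: +20.4 kcal/mol, 68%. In this step's class the bonds have come within 9 points of the class's median in eight of ten or more of the steps: so much to allow for on a next step of the class.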